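The five-membered ring of `Cl[c:6]1[cH:3][cH:5][cH:1]o1` carries a chlorine atom on C6, next to the ring oxygen; C1, on the other side of that oxygen, bears only hydrogen. In `[CH2:9]=[C:8](Br)C(=O)OC` the alkene carbon C8 carries both a bromine atom and the methyl ester group, while C9 is a plain methylene end.

Which bonds must change? C6-C8 forms and C1-C9 forms, C3-C5 rises to a double bond, and C8-C9, C3-C6 and C1-C5 drop to single bonds. The ring oxygen ends as the bridge of the bicyclic product `COC(=O)[C@@:8]1(Br)[CH2:9][C@H:1]2[CH:5]=[CH:3][C@:6]1(Cl)O2`, where the chlorine-bearing C6 and the bromine-bearing C8 are neighbours. The reacting atoms make a ring of six atoms at the transition state, which is endo and has the ester carbonyl group s-cis to the reacting C8-C9 double bond.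

How high would one put the climb from the structures alone? The forecaster reasoned that the ester group would make the alkene a good partner for a reluctant ring. It thought that joining the two carbons with the heaviest substitution should cost extra energy. The forecaster concluded that the barrier would lie somewhat above that of an unsubstituted pair of the same type. For the reaction energy, the forecaster argued that two new single bonds would pay for two lost double bonds, but that the ring's special stability would be given up. It expected a value clearly but moderately negative.

A convention comes before any value: energies are given in electronic energy at ωB97M-V/def2-TZVP//B3LYP-D3(BJ)/def2-SVP in the gas phase, unless something else is named, and a barrier is counted from the separated molecules. The saddle point then stands as a 17.7 kcal/mol barrier in electronic energy above the separated molecules at ωB97M-V/def2-TZVP//B3LYP-D3(BJ)/def2-SVP in the gas phase. On that height, the blind forecast of 24.0 kcal/mol for the barrier in electronic energy above the separated molecules at ωB97M-V/def2-TZVP//B3LYP-D3(BJ)/def2-SVP in the gas phase came out 6.3 kcal/mol too high. The product side comes out as a -15.9 kcal/mol reaction energy in electronic energy between the separate, relaxed molecules of the two sides at ωB97M-V/def2-TZVP//B3LYP-D3(BJ)/def2-SVP in the gas phase. The blind forecast of -13.0 kcal/mol for the reaction energy in electronic energy between the separate, relaxed molecules of the two sides at ωB97M-V/def2-TZVP//B3LYP-D3(BJ)/def2-SVP in the gas phase came out 2.9 kcal/mol too high.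

What does the same saddle point look like in other kinds of energy? Zero-point energy is the vibrational energy that a molecule keeps even in its lowest state. With this term included, going from electronic energy to electronic energy with zero-point energy at B3LYP-D3(BJ)/def2-SVP in the gas phase raises the barrier, counted from the separated molecules, by 1.1 kcal/mol. One kind further on, going from electronic energy to enthalpy at B3LYP-D3(BJ)/def2-SVP in the gas phase moves the barrier, counted from the separated molecules, by 0.7 kcal/mol, which counts as about the same.

Free energy is the next kind, and here going from electronic energy to free energy (harmonic, 1 atm) at B3LYP-D3(BJ)/def2-SVP in the gas phase raises the barrier, counted from the separated molecules, by 14.7 kcal/mol. With the other treatment of the low modes, the calculation arrives at a 32.9 kcal/mol barrier in free energy (low modes after Grimme, 1 atm) above the separated molecules at ωB97M-V/def2-TZVP//B3LYP-D3(BJ)/def2-SVP in the gas phase. Changing the standard state leaves a 31.0 kcal/mol barrier in free energy (low modes after Grimme, 1 M) above the separated molecules at ωB97M-V/def2-TZVP//B3LYP-D3(BJ)/def2-SVP in the gas phase.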